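Two bonds have to be made and two broken in `C[c:2]1nc[cH:8][n:9][n:3]1.C[C:4]#[C:1]Br>>C[c:2]1nc[cH:8][c:4](C)[c:1]1Br.[N:9]#[N:3]`: C2-C1 and C8-C4 form, C2-N3 and N9-C8 break. Reading the drawing, C2 carries a methyl group and ends up bound to C1, the carbon that carries bromine. C8 carries hydrogen and ends up bound to C4, the carbon with the other methyl group. N3 and N9 stay joined and leave the ring as dinitrogen. The six-membered ring of the starting molecule gives way to the six-membered ring of the product, with C1 and C4 in the place of N3 and N9. The bromine stays on C1, and both methyl groups stay on their carbons.

The step drawn here, read from left to right, is a Diels-Alder reaction of a triazine or pyridazine with an alkyne in which dinitrogen leaves in the same kinetic step. From the saddle point the path followed at this level leads down to the aromatic ring and N2 and passes the bicyclic adduct's geometry without stopping at a minimum.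

The saddle point of this step and the minima on both sides were optimised at B3LYP-D3(BJ)/def2-SVP. Every other level here is a single point on those geometries. Two things are open. How high is the barrier at each level? And how large is the shift from the level of the geometries to each of the others?

Start with the level of the geometries. The level is B3LYP-D3(BJ)/def2-SVP in the gas phase and the energies are given in electronic energy, unless something else is named; a barrier is counted from the separated molecules. For the saddle point, the calculation arrives at a barrier of 21.7 kcal/mol in electronic energy above the separated molecules at B3LYP-D3(BJ)/def2-SVP in the gas phase.

What does the single point at B3LYP/def2-SVP give? Here the climb comes out as a barrier of 32.1 kcal/mol in electronic energy above the separated molecules at B3LYP/def2-SVP//B3LYP-D3(BJ)/def2-SVP in the gas phase.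

And the single point at B3LYP/6-31G(d)? The calculation now has a barrier of 31.0 kcal/mol in electronic energy above the separated molecules at B3LYP/6-31G(d)//B3LYP-D3(BJ)/def2-SVP in the gas phase.

What of the whole reaction, from the two starting molecules to the substituted ring and dinitrogen? The level of the geometries yields a -101.8 kcal/mol reaction energy in electronic energy between the separate, relaxed molecules of the two sides at B3LYP-D3(BJ)/def2-SVP in the gas phase. Next stands a -96.5 kcal/mol reaction energy in electronic energy between the separate, relaxed molecules of the two sides at B3LYP/def2-SVP//B3LYP-D3(BJ)/def2-SVP in the gas phase. The remaining single point yields a -97.6 kcal/mol reaction energy in electronic energy between the separate, relaxed molecules of the two sides at B3LYP/6-31G(d)//B3LYP-D3(BJ)/def2-SVP in the gas phase.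

That leaves the second question, how large the shifts in the barrier are, taken in the same order of levels. At B3LYP-D3(BJ)/def2-SVP, in electronic energy, the D3(BJ) dispersion term lowers the barrier, counted from the separated molecules, by 10.4 kcal/mol. One level remains. Going from B3LYP-D3(BJ)/def2-SVP to B3LYP/6-31G(d)//B3LYP-D3(BJ)/def2-SVP, in electronic energy in the gas phase, raises the barrier, counted from the separated molecules, by 9.3 kcal/mol.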